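Which groups sit at the reacting atoms can be read off the reaction as drawn: `O=[C:2]=[CH2:3].C[Si](C)(C)[CH:6]=[C:9]=O>>C[Si](C)(C)[C@@H:6]1[C:2](=O)[CH2:3][C:9]1=O`. The left side holds two ketenes, `C=C=O` and `C[Si](C)(C)C=C=O`, and the right side holds one ring compound, `C[Si](C)(C)C1C(=O)CC1=O`. As drawn, from left to right, this step is a [2+2] cycloaddition of two ketenes to a cyclobutane-1,3-dione.

What does the plain ketene bear? Its C3 is a methylene end with two hydrogens, and C3 is doubly bonded to C2. Besides C3, C2 carries an oxygen by a double bond and nothing else. This molecule has no group beyond those hydrogens and that oxygen.

What does the other ketene bear? Its C6 carries a trimethylsilyl group, bonded through silicon, and one hydrogen. C6 is doubly bonded to C9, and C9 carries an oxygen by a double bond. The silyl group stands on one reacting atom and next to another: on C6, next to C9. It is bonded to neither C2 nor C3.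

Which bonds change? C3-C9 forms, and C2-C6 forms. Each of these two new bonds joins a carbonyl carbon of one molecule to the terminal carbon of the other: C3, the methylene end, goes to C9, and C6, the end with the silyl group, goes to C2. C3-C2 drops to a single bond, and C6-C9 drops to a single bond. No bond breaks as drawn, and both carbon-oxygen double bonds stand on the right as they stand on the left.

What does the product look like? Its ring holds four atoms, in the order C6, C2, C3, C9. C2 and C9 are the two carbonyl carbons, and they are not bonded to each other: each is bonded to both C3 and C6. C3 remains a methylene, with its two hydrogens. C6 keeps its silyl group and its hydrogen, and now stands between the two carbonyl carbons.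

Energies are electronic, at B3LYP-D3(BJ)/def2-SVP in the gas phase, counted from the complex of the two partners; how far a bond has come means the share made of its change in Wiberg bond order between the path's two ends. The step has a barrier of 27.8 kcal/mol and a reaction energy of -18.3 kcal/mol. The saddle point has C3-C9 at 1.74 Å (bond order 0.63) and C2-C6 at 2.57 Å (bond order 0.19).

43%: so far, on the mean, the two forming bonds have come at the saddle point; over 68 steps of the class, computed alike, the median is 39%, and the middle eight tenths run from 29% to 47%: this step lies inside that span. Halved at the median of their reaction energies, -27.8 kcal/mol, these steps show a median of 33% at the saddle points of the more downhill half and of 43% in the other half: in this class the bonds have come less far at the saddle points of the more downhill steps; this step is of the less downhill half. Three classes computed alike, in the order of their median reaction energies, each with that median and with the median of how far the bonds have come at its saddle points: 3,848 steps of the kind a Diels-Alder reaction: -34.9 kcal/mol, 35%; this step's own class, 68 steps: -27.8 kcal/mol, 39%; 46 steps of the kind a 1,3-shift of a silyl group from nitrogen to oxygen: +9.2 kcal/mol, 51%. Of every 100 steps of this step's class 99 have the bond in C3-C9's place further along at the saddle point, 1 the one in C2-C6's place, and in 0 the two are level or no call can be made; in this step C3-C9 is the further along.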